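The question is which bonds change in the step `C[C:9][O:8]C.COC[SiH3:6]>>COC[SiH2:6][C@@H:9](C)[O:8]C`, and what margin to keep on a further step of its class. In `C[C:9][O:8]C`, C9 carries a methyl group and the oxygen O8 of a methoxy group and has no hydrogen atom; in `COC[SiH3:6]`, Si6 carries a methoxymethyl group and three hydrogen atoms, one of them H6. The step drawn here, read from left to right, is an insertion of a singlet carbene into the Si-H bond of a hydrosilane. The product is `COC[SiH2:6][C@@H:9](C)[O:8]C`, one molecule made from the two reactants. The C9-Si6 and C9-H6 bonds are new; the Si6-H6 bond is gone, with H6 passing from Si6 to C9. C9 has two neighbours in the carbene and four in the product: Si6, the former H6, O8 and the methyl carbon. These four are different, and the product is drawn with one defined configuration at C9. Si6 bears C9 in place of H6, beside two hydrogen atoms and the methoxymethyl group. Each reaction energy is taken between the separate, relaxed molecules of the two sides; the two levels differ in how the energy is computed, not in the structures: the geometries are those of B3LYP-D3(BJ)/def2-SVP; electronic energies in the gas phase are used throughout. For this step the calculation gives a reaction energy of -65.0 kcal/mol at M06-2X/def2-TZVP and of -63.0 kcal/mol at ωB97M-V/def2-TZVP, a shift of +2.0 kcal/mol. For this class (39 counted steps), the same change of level shifts the reaction energy by +1.9 kcal/mol in the median, by +1.4 kcal/mol to +2.4 kcal/mol in eight of ten; among those counted, this step lies inside that span. For a further step in this class, add 1.9 kcal/mol to the value at M06-2X/def2-TZVP, and the result estimates that step's reaction energy at ωB97M-V/def2-TZVP, usually to within 0.5 kcal/mol, that span's farthest reach from its median; that margin is on the change of level alone. Worked on this step, -65.0 kcal/mol plus 1.9 kcal/mol makes -63.1 kcal/mol; the calculation at ωB97M-V/def2-TZVP has -63.0 kcal/mol; the two values lie 0.1 kcal/mol apart, inside the margin.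

How often such an estimate holds was counted on some computed cases of the class; for further cases it may hold less often.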